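Groups go in these notes ahead of everything else. In `CCOC(=O)c1cccc([C:10]2=[CH:9][C:2](=[O:7])[C:8](=[O:1])[O:5]2)c1`, C10 carries the aryl group, a benzene ring with an ethyl ester group meta to the point where C10 is attached. C9, right next to it, carries one hydrogen. C2 bears O7 as a carbonyl oxygen and C8 bears O1 the same way, so two carbonyl carbons stand side by side, joined by C8-C2. O5 is the ring oxygen, bonded to C10 on one side and to C8 on the other. Counting the ring in the drawing gives one oxygen and four carbons, five members.

The step as drawn runs `CCOC(=O)c1cccc([C:10]2=[CH:9][C:2](=[O:7])[C:8](=[O:1])[O:5]2)c1>>CCOC(=O)c1cccc([C:10]([CH:9]=[C:2]=[O:7])=[O:5])c1.[C-:8]#[O+:1]`.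

As drawn, from left to right, this step is a loss of carbon monoxide from a furan-2,3-dione to an alpha-oxoketene.

One molecule on the left, two on the right: `CCOC(=O)c1cccc([C:10](=[O:5])[CH:9]=[C:2]=[O:7])c1` and `[C-:8]#[O+:1]`. Two bonds break, O5-C8 and C8-C2, and no new bond forms as drawn. Reading around the old ring gives O5, C10, C9, C2, C8 and back to O5. Break O5-C8 and C8-C2 and C8 comes out of the ring with O1 still on it, leaving the open chain O5, C10, C9, C2 with O7 at its end. C8-O1 rises to the triple bond of carbon monoxide. O5 stays on C10, and O5-C10 rises to a double bond, so the old ring oxygen becomes a ketone oxygen next to the aryl group. C9-C10 drops to a single bond, and C2-C9 rises to a double bond. C2 keeps O7 and ends up doubly bonded on both sides, to C9 and to O7, which is the ketene end of the product. C9 keeps its hydrogen. The aryl group stays on C10, and nothing changes in the drawing of the benzene ring or the ethyl ester group. How far have the two breaking bonds come at the saddle point, and where does that put this step among its like?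

How far a bond has come means the share that it has made of its change in Wiberg bond order between the path's two ends; energies are electronic, at B3LYP-D3(BJ)/def2-SVP, in the gas phase, counted from the minimum at the reactant end of the path. The barrier comes to 27.9 kcal/mol, the reaction energy to +18.4 kcal/mol. The saddle point has O5-C8 at 2.07 Å (bond order 0.25) and C8-C2 at 2.07 Å (bond order 0.36). On the mean the two breaking bonds have come 67% of their way at the saddle point; the 158 steps of its class computed alike show a median of 69%, eight of ten between 65% and 74%: this step lies inside that span. Cut in two at their median reaction energy, +18.8 kcal/mol, these steps part so: the less uphill half has its saddle points at a median of 67%, the other half at 72%: in this class the bonds have come less far at the saddle points of the less uphill steps; this step is of the less uphill half. Three classes, computed alike and ordered by their median reaction energies, each with that median and, behind it, the median of how far the bonds have come at its saddle points: 258 steps of the kind a 1,3-dipolar cycloaddition of an azomethine ylide to an alkene: -43.0 kcal/mol, 27%; 45 steps of the kind a 1,3-dipolar cycloaddition of an azimine to an alkene: -26.9 kcal/mol, 39%; this step's own class, 158 steps: +18.8 kcal/mol, 69%. Over the steps of this step's class the bond in O5-C8's place is the further along at the saddle point in 78 of every 100, the one in C8-C2's place in 0; in 22 the two are level or no call can be made; in this step O5-C8 is the further along. Eight of ten or more of the steps of this step's class keep within 5 points of its median; allow for as much on a next step of the class; less far the less uphill that next step is.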